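Take the ring of atoms in which the bonds change, and read it off the reaction as drawn: `CC(C)/[CH:6]=[S+:8]/[O-:1].C[CH:7]=[CH2:2]>>CC(C)[C@@H:6]1[S:8][O:1][CH2:2][C@@H:7]1C`. Which atoms are they? At the saddle point the reacting atoms form a ring of five: C6, S8, O1, C2 and C7, in that order round the ring, and the calculation has that saddle point as endo. As drawn, from left to right, this step is a 1,3-dipolar cycloaddition of a sulfine (a thiocarbonyl oxide) to an alkene.

Now look at each molecule in turn. The sulfine is `CC(C)/[CH:6]=[S+:8]/[O-:1]`. What do you see in it? C6 is joined to S8 by a double bond, S8 carries a formal positive charge, and O1, bonded to S8, carries a formal negative charge. The alkene is propene, `C[CH:7]=[CH2:2]`, and its C7 and C2 are joined by a double bond.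

What sits on the reacting atoms? C6 bears an isopropyl group and one hydrogen. C7 bears a methyl group and one hydrogen. C2 is the methylene end of the alkene, with its two hydrogens. S8 and O1 carry no group of their own, so each of the two carbons that meet in the new carbon-carbon bond bears one alkyl group, and the other two ring positions of the sulfine end bear none.

Which bonds change? Two bonds form: C6-C7 joins the carbon of the sulfine to the methyl-bearing carbon of the alkene, and O1-C2 joins the oxygen of the sulfine to the methylene end. No bond breaks as drawn. C6-S8 drops to a single bond, and C7-C2 drops to a single bond. S8-O1 is drawn as a single bond on both sides of the arrow, and the formal charges on S8 and O1 are gone in the product.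

The product is `CC(C)[C@@H:6]1[S:8][O:1][CH2:2][C@@H:7]1C`. Walk round its ring from C6 to S8, O1, C2, C7 and back to C6. The isopropyl group stays on C6 and the methyl group stays on C7, so these two groups stand on neighbouring ring carbons, and C6 and C7 are both drawn as stereocentres. C2 remains a methylene group, now bonded to O1.

Energies are electronic, at B3LYP-D3(BJ)/def2-SVP in the gas phase, counted from the complex of the two partners; how far a bond has come means the share made of its change in Wiberg bond order between the path's two ends. 17.5 kcal/mol up to the saddle point, -32.7 kcal/mol from end to end of the path. The saddle point has C6-C7 at 2.21 Å (bond order 0.39) and O1-C2 at 2.14 Å (bond order 0.34). There the two forming bonds have come 37% of their way on the mean; in its class, 299 steps computed alike, the median is 37% and eight of ten lie between 33% and 39%: this step lies inside that span. Up to a reaction energy of -30.6 kcal/mol, their median, these steps make up the more downhill half, with saddle points at a median of 36%; the other half at 38%: in this class the bonds have come less far at the saddle points of the more downhill steps; this step is of the more downhill half. The 87 classes computed alike, cut in three by their median reaction energies: in the most downhill third (-107.9 kcal/mol to -31.5 kcal/mol) the classes' saddle points lie at a median of 27%, in the middle third at 39%, in the third at the uphill end (-9.5 kcal/mol to +39.7 kcal/mol) at 51%; this step's class, at -30.6 kcal/mol, is of the middle third; for related steps textbooks know this direction, the more downhill the earlier the saddle point, as the Hammond postulate. Within 4 points of the median of this step's class: there lie eight of ten or more of its steps, and so much a next step of the class has to allow for; less far the more downhill that next step is. A basis as small as def2-SVP describes oxidised sulfur poorly. On the same geometries the more reliable ωB97M-V/def2-TZVP gives this step a barrier of 25.4 kcal/mol and a reaction energy of -27.2 kcal/mol. At ωB97M-V/def2-TZVP the median reaction energy for this step's class would be about -27 kcal/mol in place of -30.6 kcal/mol.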